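What sits on the reacting atoms has to be known first. In `C[C:2]1=[CH:3]CC[CH:7]=[CH:8]1.CCC[CH:9]=[O:4]>>CCC[C@H:9]1[C@@H:3]2CC[C@@H:7]([CH:8]=[C:2]2C)[O:4]1` the methyl group stands on C2, next to the reacting carbon C3. C3 and C7 each carry one hydrogen and mark the two ends of the conjugated pair of ring double bonds. C9 holds the propyl chain and one hydrogen, and it is double-bonded to O4.

Which bonds change? C3-C9 forms and C7-O4 forms. C2-C8 rises to a double bond. C3-C2 drops to a single bond, C8-C7 drops to a single bond, and C9-O4 drops to a single bond.

The step drawn here, read from left to right, is a hetero-Diels-Alder reaction of a diene with a heterodienophile.

What should such a pairing cost? The forecaster reasoned that the aldehyde carried no activating group and that the single methyl group on the diene was a weak donor. It reasoned that the frontier orbitals would match poorly. The forecaster expected the carbonyl group to be a sluggish partner.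

And what would the trade of bonds pay? The forecaster argued that losing the carbonyl pi bond would make the step far less exothermic than an all-carbon cycloaddition. It expected a further cost from the lost conjugation of the diene. It still expected a downhill reaction.

How high is the climb, and counted in what? Throughout, the level is ωB97M-V/def2-TZVP//B3LYP-D3(BJ)/def2-SVP in the gas phase, the energies are given in electronic energy and a barrier is counted from the separated molecules, unless something else is named. The calculation finds a barrier of 23.2 kcal/mol above the separated molecules, in electronic energy at ωB97M-V/def2-TZVP//B3LYP-D3(BJ)/def2-SVP in the gas phase. The blind forecast of 26.0 kcal/mol for the barrier in electronic energy above the separated molecules at ωB97M-V/def2-TZVP//B3LYP-D3(BJ)/def2-SVP in the gas phase came out 2.8 kcal/mol too high.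

But are separated molecules the right place to start counting? The two partners also form a complex, which offers a barrier of 26.2 kcal/mol above the complex of the two partners, in electronic energy at ωB97M-V/def2-TZVP//B3LYP-D3(BJ)/def2-SVP in the gas phase. How far apart do the two zeros lie at the level of the geometry? Counted from the complex of the two partners the barrier in electronic energy at B3LYP-D3(BJ)/def2-SVP in the gas phase is 4.3 kcal/mol higher than counted from the separated molecules. Keep basis-set superposition in mind: with a double-zeta basis, partners that sit close use each other's basis functions, so the complex and the saddle point both come out a few kcal/mol too low relative to the separated molecules.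

What happens when the same structures meet other levels? Side by side, one set of structures, the saddle point and the minima on both sides as optimised at B3LYP-D3(BJ)/def2-SVP, gives a barrier in electronic energy above the separated molecules in the gas phase of 18.4 kcal/mol at B3LYP-D3(BJ)/def2-SVP, 20.4 kcal/mol at M06-2X/6-31G(d), 16.5 kcal/mol at PBE0-D3(BJ)/def2-SVP, 23.7 kcal/mol at ωB97X-D/6-311+G(d,p) and 23.2 kcal/mol at ωB97M-V/def2-TZVP. How far does each move from the level of the geometry? Taken one at a time, set against B3LYP-D3(BJ)/def2-SVP, M06-2X/6-31G(d)//B3LYP-D3(BJ)/def2-SVP raises the barrier, counted from the separated molecules, by 2.0 kcal/mol; both barriers are in electronic energy in the gas phase. In the opposite direction, set against B3LYP-D3(BJ)/def2-SVP, PBE0-D3(BJ)/def2-SVP//B3LYP-D3(BJ)/def2-SVP lowers the barrier, counted from the separated molecules, by 1.9 kcal/mol; both barriers are in electronic energy in the gas phase. Then, set against B3LYP-D3(BJ)/def2-SVP, ωB97X-D/6-311+G(d,p)//B3LYP-D3(BJ)/def2-SVP raises the barrier, counted from the separated molecules, by 5.3 kcal/mol; both barriers are in electronic energy in the gas phase.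

Does a continuum around the molecules change the count? One answer is that the barrier, counted from the separated molecules, rises by 1.1 kcal/mol on the way from the gas phase into a conductor-like polarizable continuum model of acetonitrile, at B3LYP-D3(BJ)/def2-SVP, in electronic energy, and a second is that the barrier, counted from the separated molecules, rises by 1.9 kcal/mol on the way from the gas phase into the SMD (solvation model based on density) continuum model of acetonitrile, at B3LYP-D3(BJ)/def2-SVP, in electronic energy. For the other solvent, the barrier, counted from the separated molecules, moves by 0.6 kcal/mol on the way from the gas phase into a conductor-like polarizable continuum model of toluene, at B3LYP-D3(BJ)/def2-SVP, in electronic energy: the two values count as about the same, and the barrier, counted from the separated molecules, rises by 1.7 kcal/mol on the way from the gas phase into the SMD (solvation model based on density) continuum model of toluene, at B3LYP-D3(BJ)/def2-SVP, in electronic energy.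

Where does the step lead? The step has a reaction energy that comes to -21.1 kcal/mol between the separate, relaxed molecules of the two sides, in electronic energy at ωB97M-V/def2-TZVP//B3LYP-D3(BJ)/def2-SVP in the gas phase. The blind forecast of -17.0 kcal/mol for the reaction energy in electronic energy between the separate, relaxed molecules of the two sides at ωB97M-V/def2-TZVP//B3LYP-D3(BJ)/def2-SVP in the gas phase came out 4.1 kcal/mol too high. The path has a reaction energy that comes to -18.1 kcal/mol between the minima at the two ends of the path, in electronic energy at ωB97M-V/def2-TZVP//B3LYP-D3(BJ)/def2-SVP in the gas phase. The calculation also reports a reaction energy that comes to -15.2 kcal/mol between the minima at the two ends of the path, in electronic energy at B3LYP-D3(BJ)/def2-SVP in the gas phase.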